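In `COc1ccc([C:4]#[N+:7][S-:9])cc1.C[C:1]1=[CH:3]C1>>COc1ccc([C:4]2=[N:7][S:9][C@@:1]3(C)C[C@@H:3]23)cc1`, the bonds to be made are C4-C3 and S9-C1, and the bonds to be reduced in order are C4-N7 and C3-C1. The step drawn here, read from left to right, is a 1,3-dipolar cycloaddition of a nitrile sulfide to an alkene. The nitrile sulfide `COc1ccc([C:4]#[N+:7][S-:9])cc1` is a chain of three labelled atoms, C4, N7 and S9, attached through C4 to a benzene ring. That ring carries a methoxy group on the carbon opposite the one bonded to C4. C4 is triply bonded to N7 and has the aryl ring as its one other substituent. N7 carries a formal positive charge. S9 carries a formal negative charge and is bonded to N7 alone, which leaves it as the open end of the chain. The alkene `C[C:1]1=[CH:3]C1` is a cyclopropene: a three-membered ring of C1, C3 and an unlabelled methylene carbon, with a double bond between C1 and C3. C1 bears a methyl group and C3 bears a hydrogen, so the two alkene carbons differ. As drawn, the two ends of the chain add across this double bond in the same step: C4 bonds to C3, the carbon with the hydrogen, and S9 bonds to C1, the carbon with the methyl group. C4-N7 drops to a double bond, and C3-C1 drops to a single bond. The product `COc1ccc([C:4]2=[N:7][S:9][C@@:1]3(C)C[C@@H:3]23)cc1` has a new five-membered ring of C4, N7, S9, C1 and C3, fused to the surviving three-membered ring through C3-C1. Its formal charges are gone, C1 now bears S9 beside its methyl group, C3 bears C4 beside its hydrogen, and C1 and C3 are stereocentres. Electronic energies in the gas phase, barriers from the separated molecules; both levels on geometries from B3LYP-D3(BJ)/def2-SVP. This step's barrier is 7.4 kcal/mol at M06-2X/def2-TZVP and 6.0 kcal/mol at ωB97M-V/def2-TZVP: it moves by -1.4 kcal/mol. Among the 453 steps of its class computed alike the median move is -1.4 kcal/mol; between -2.0 kcal/mol and -0.9 kcal/mol lie eight of ten: this step lies inside that span. In eight of ten or more of these steps the class's median, added to the barrier at M06-2X/def2-TZVP, gave the barrier at ωB97M-V/def2-TZVP to within 0.6 kcal/mol: on a next step of the class computed alike allow for that much. Held against this step: the sum, 6.0 kcal/mol, lies 0.0 kcal/mol from the barrier at ωB97M-V/def2-TZVP, 6.0 kcal/mol: inside the allowance.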